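In `C[S@@:7]([CH2:6][C:5](c1ccncc1)=[CH2:4])=[O:3]>>C[S:7][O:3][CH2:4][C:5](c1ccncc1)=[CH2:6]`, C4-O3 forms, joining the oxygen O3 to the methylene end C4 of the alkene, and C6-S7 breaks, detaching the sulfur S7 from the methylene carbon C6. The reactant is a sulfoxide. Its sulfur S7 is a stereocentre as drawn and bears three groups: a methyl group, the oxygen O3 through a double bond, and the methylene carbon C6. C6 is attached to C5, the middle carbon of the three-carbon allyl chain C6, C5, C4. C5 carries a pyridine ring, bonded through the ring carbon opposite the ring nitrogen, and stands in a double bond to C4. At the transition state the reacting atoms S7, O3, C4, C5 and C6 form a ring of five atoms. In the same step, C5-C6 rises to a double bond, C4-C5 drops to a single bond and S7-O3 drops to a single bond. In the product, C4 bears O3, S7 has two neighbours, the methyl group and O3, and C6 is the methylene end of the alkene. The numbers of 32 reactions of our own computing, each, as drawn, a [2,3]-sigmatropic rearrangement of an allylic sulfoxide or selenoxide (the Mislow-Evans type), stand together on a card (a summary in numbers, counted over reactions of one class) of this reaction's class; all of them start from an allyl methyl sulfoxide with a group on the middle carbon or an (E) group on the far end carbon of the allyl part, or a sulfoxide with an unsubstituted allyl group and a carbon group other than methyl on sulfur; in all they have 11 to 15 non-hydrogen atoms. The level is ωB97M-V/def2-TZVP//B3LYP-D3(BJ)/def2-SVP in the gas phase, the energies are electronic, and a barrier counts from the minimum at the reactant end of the path. The card's barriers have a median of 24.4 kcal/mol; eight of ten lie between 23.0 kcal/mol and 26.3 kcal/mol. For a member left out, the estimate by the others' median lies 1.3 kcal/mol from its calculated barrier on the mean; it comes within two kcal/mol for 81% of the members. Left out in its turn, this reaction is given 24.5 kcal/mol. The barrier that the calculation finds for this reaction is 24.3 kcal/mol. Among the card's barriers this one lies inside the span that holds eight of ten. At 0.2 kcal/mol too high, the estimate's miss is smaller than the card's mean error of 1.3 kcal/mol. At the saddle point, for C4-O3 the card's middle eight tenths run from 2.03 Å to 2.13 Å, the card's estimate is 2.06 Å, the calculated length 2.05 Å; for C6-S7 the card's middle eight tenths run from 2.44 Å to 2.61 Å, the card's estimate is 2.48 Å, the calculated length 2.44 Å.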